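`O=[C:2]=[CH:9]F.FC[CH:3]=[O:7]`

C9-C3 and C2-O7 have to form, C9-C2 drops to a single bond and C3-O7 drops to a single bond. Drawn out for the fluoro member, that is `O=[C:2]=[CH:9]F.FC[CH:3]=[O:7]>>O=[C:2]1[C@H:9](F)[C@@H:3](CF)[O:7]1`; the methyl member is `C[CH:9]=[C:2]=O.FC[CH:3]=[O:7]>>C[C@@H:9]1[C:2](=O)[O:7][C@H:3]1CF`. Both products hold a ring of four atoms. The partner `[O:7]=[CH:3]CF`, with its fluoromethyl group, is shared by both. One thing differs: the group on C9, a fluorine atom in one member and a methyl group in the other. C9 is itself a reacting atom, one end of the new C9-C3 bond.

What has to be known? Does a change on that atom touch the barrier at all? Does any difference in charge stay on C9, or does it appear on other reacting atoms? Do the two new bonds change evenly? The drawings leave these open.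

An energy needs its terms stated: the level is ωB97M-V/def2-TZVP//B3LYP-D3(BJ)/def2-SVP in the gas phase and the energies are given in electronic energy, unless something else is named; a barrier is counted from the separated molecules. With the group on C9 as the one difference, from the fluoro member to the methyl member the barrier in electronic energy above the separated molecules at ωB97M-V/def2-TZVP//B3LYP-D3(BJ)/def2-SVP in the gas phase goes up by 9.5 kcal/mol, from 12.7 kcal/mol to 22.2 kcal/mol. A sceptic asks at once whether that gap belongs to one level alone. The barrier in electronic energy above the separated molecules at B3LYP-D3(BJ)/def2-SVP in the gas phase for the fluoro member, 8.7 kcal/mol, is lower than that for the methyl member, 18.9 kcal/mol.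

A barrier by itself leaves open what happens at the transition state. Charges and bond orders are the tools here, and the bond orders are of Wiberg's kind, in the IAO basis and the charges are IAO charges, at B3LYP-D3(BJ)/def2-SVP. How far along is each member? The transition state is early in both members, and the two members are about the same in the mean share of their change in bond order that the two forming bonds have made and the charge on C3, all at the transition state.

What differs, then? The place to look is the atom that carries the altered group: the charge on C9 at the transition state of the fluoro member, -0.03 e, is more positive than that at the transition state of the methyl member, -0.28 e. Its neighbour C2, the atom that bonds to O7, has to be checked too: the charge on C2 at the transition state of the methyl member, 0.46 e, is more positive than that at the transition state of the fluoro member, 0.42 e.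

Do the two new bonds change evenly? The synchronicity at the transition state of the methyl member, 0.99, is larger than that at the transition state of the fluoro member, 0.86. For the methyl member the detail can be stated: C9-C3 and C2-O7 are about equally far along at the transition state of the methyl member. Where does each step end? The reaction energy in electronic energy between the separate, relaxed molecules of the two sides at ωB97M-V/def2-TZVP//B3LYP-D3(BJ)/def2-SVP in the gas phase for the methyl member, -36.8 kcal/mol, is higher than that for the fluoro member, -46.8 kcal/mol.

One reacting atom is still to be checked: O7, in the partner shared by both members. The charge on O7 at the transition state of the fluoro member, -0.38 e, is more positive than that at the transition state of the methyl member, -0.45 e. Does the charge on O7 go along with the barrier here? In this pair the lower barrier in electronic energy above the separated molecules at ωB97M-V/def2-TZVP//B3LYP-D3(BJ)/def2-SVP in the gas phase goes with the less negative charge on O7 at the transition state.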